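In `C[CH2:9][S:7][S@@:4](C)=[O:8]`, C9 is a methylene carbon that carries a methyl group, H9 and S7, while S4 carries a methyl group, S7 and a double bond to O8. S4 is a stereocentre as drawn. The reaction is `C[CH2:9][S:7][S@@:4](C)=[O:8]>>C[CH:9]=[S:7].C[S:4][OH:8]`.

As drawn, from left to right, this step is a syn elimination of a thiosulfinate over five centres, giving a thiocarbonyl compound and a sulfenic acid.

Which bonds change? H9 passes from C9 to O8: the H9-C9 bond breaks and the H9-O8 bond forms. The S7-S4 bond breaks. C9-S7 rises to a double bond, and S4-O8 drops to a single bond. At the saddle point, the reacting atoms form a ring of five atoms.

What do the two products carry? In `C[CH:9]=[S:7]`, C9 bears one hydrogen and a methyl group. In `C[S:4][OH:8]`, S4 bears a methyl group and a hydroxyl group, and it is no longer a stereocentre.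

Each barrier stands above the reactant at its lowest located minimum; the structures are the gas-phase ones throughout, and a solvent model is laid on them in single-point calculations; the barriers told here are electronic energies, all at B3LYP-D3(BJ)/def2-SVP.

For this step a barrier of 16.6 kcal/mol in the gas phase stands beside one of 18.0 kcal/mol in a conductor-like polarizable continuum model of acetonitrile; the shift with the change of medium is +1.4 kcal/mol.

With 89 steps of this class counted, the median shift of the barrier is +0.9 kcal/mol; eight of ten lie between +0.1 kcal/mol and +1.5 kcal/mol; this step is one of the counted; it lies within that span.

Turning to a further step of this class, add 0.9 kcal/mol to its barrier in the gas phase to estimate the one in the conductor-like model of acetonitrile; the margin on that is 0.8 kcal/mol (so far does the span reach from its median); the margin tells how well the one medium's barrier can stand in for the other's, nothing on the continuum model's accuracy; at 0.8 kcal/mol the margin is over half of the median's 0.9 kcal/mol: the rule says which way the barrier shifts rather than how far.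

Carried out on this step, the rule gives 16.6 kcal/mol plus 0.9 kcal/mol, that is 17.5 kcal/mol; in the conductor-like model of acetonitrile the calculation finds 18.0 kcal/mol; the two lie 0.5 kcal/mol apart, inside the margin; with nothing added the gap would be 1.4 kcal/mol. Oxidised sulfur needs a larger basis than def2-SVP. With the geometries unchanged, a better level, ωB97M-V/def2-TZVP, gives this step a gas-phase barrier of 27.9 kcal/mol.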